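Bromine is what stands out in `Br[C:9](=[CH2:6])[CH2:2][CH2:4][C:7](Br)=[CH2:8]>>Br[C:9]([CH2:6][CH2:8][C:7](Br)=[CH2:4])=[CH2:2]`: one bromine sits on C9 and one on C7, and each of those two carbons belongs to a double bond. As drawn, from left to right, this step is a Cope rearrangement. The starting material is a chain of six carbons, `C=C(Br)CCC(=C)Br`, with a double bond at each end. C6 and C8 are the methylene ends of those double bonds, and each carries two hydrogens. C9 and C7 are the inner alkene carbons, and each holds its bromine, its double bond and one link into the chain. C2 and C4 are the two methylene groups in the middle, joined to each other by the single bond C2-C4. The molecule has no ring and no charge, and it has no group beyond the two bromines, which stand at matching places on either side of C2-C4. Six atoms take part, in the line C6, C9, C2, C4, C7, C8. The bond C2-C4 breaks, and the new bond C6-C8 forms between the two methylene ends. C9-C2 rises to a double bond and C4-C7 rises to a double bond, while C6-C9 drops to a single bond and C7-C8 drops to a single bond. In the product, C2 and C4 are the methylene ends, C6 and C8 are the middle pair, and C9 and C7 still bear their bromines. Without labels, the product is `C=C(Br)CCC(=C)Br`, the same molecule as the starting material. At the saddle point the six reacting atoms form a ring of six atoms, a chair. On geometries from B3LYP-D3(BJ)/def2-SVP throughout: electronic energies in the gas phase, with barriers from the reactant at its lowest located minimum. At B3LYP-D3(BJ)/def2-SVP this step's barrier is 29.2 kcal/mol, at ωB97M-V/def2-TZVP 34.6 kcal/mol: a move by +5.4 kcal/mol. Of its class 506 steps are computed alike: for them that move has a median of +7.2 kcal/mol, and eight of ten lie between +5.5 kcal/mol and +9.3 kcal/mol: this step lies under the lower end of that span. In eight of ten or more of these steps the class's median, added to the barrier at B3LYP-D3(BJ)/def2-SVP, gave the barrier at ωB97M-V/def2-TZVP to within 2.1 kcal/mol: on a next step of the class computed alike allow for that much. This step's own sum, 36.4 kcal/mol, misses its barrier at ωB97M-V/def2-TZVP by 1.8 kcal/mol: within the allowance.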